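`[Pd+:3]([c:4]1c(CNc2c(OC)ccc(OC)c2)c2c(nc(N)nc2N)s1)(<-[OH:5][B-:2]1(OCCO1)[c:6]1ccc(cc1)F)<-[P:1](C(C)C)(C(C)C)C(C)C`

You meet two aryl groups in this step: the fused thiophene and pyrimidine system sits on Pd3 through C4, and the fluorophenyl group sits on B2 through C6. `[Pd+:3]([c:4]1c(CNc2c(OC)ccc(OC)c2)c2c(nc(N)nc2N)s1)(<-[OH:5][B-:2]1(OCCO1)[c:6]1ccc(cc1)F)<-[P:1](C(C)C)(C(C)C)C(C)C>>[Pd:3](<-[OH:5][B:2]1OCCO1)([c:6]1ccc(cc1)F)([c:4]1c(c2c(nc(nc2N)N)s1)CNc1c(OC)ccc(OC)c1)<-[P:1](C(C)C)(C(C)C)C(C)C` The fused system also carries two amino groups on its pyrimidine ring, and on its thiophene ring a methylene and an amine nitrogen that lead to a dimethoxyphenyl ring. What else holds Pd3? P1 belongs to triisopropylphosphine, and the hydroxyl oxygen O5 gives its electrons to the metal while it stays bonded to B2. Besides O5 and C6, B2 carries the oxygens of a glycol ring. The change drawn is a transmetalation from a bound boronate. C6 leaves B2 for Pd3, and the drawing leaves it out, but C6 bridges B2 and Pd3 from the start. The neural network potential OrbMol v2 supplied energies and coordinates.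

The forecaster, who saw only the drawing, took palladium for a cationic centre in a near square plane, with C6 already leaning on the metal, and judged much of the approach paid for. The anionic boron and a fairly electron-rich aryl suggested a bond easily given up, and the tether through O5 made the step almost intramolecular, which pointed the forecaster to a low barrier. The one penalty it saw was C6 settling opposite the strongly donating phosphine, which weakened the forming bond. It also reckoned the step clearly downhill, as the charges cancelled, boron became a planar centre stabilised by oxygen and a strong bond from metal to aryl formed, though crowding between the aryls and the phosphine tempered that gain. For the saddle it pictured a fairly early arrangement of three centres, with the forming bond only moderately longer than its final value and the breaking bond stretched part of the way.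

What does the step cost you? Gas-phase electronic energy is meant, measured from the starting form. The path opens with a climb of 10.8 kcal/mol to the saddle point. The path was followed from a single initial conformer. The forecast of 9.0 kcal/mol for the barrier was 1.8 kcal/mol too low. And where does the path finish? The end lies 2.9 kcal/mol below the start, which leaves 13.7 kcal/mol for the reverse step. On the end minus the start the forecaster gave -12.0 kcal/mol, which is 9.1 kcal/mol too low. The potential imitates ωB97M-V with def2-TZVPD.

Now you can look at the transition state itself. What sits opposite what? At the transition state the four atoms on Pd3 pair off, C6 across from P1 and O5 across from C4. At the saddle point Pd3-C6 is 2.13 Å; it is 2.33 Å in the form it leaves and 2.03 Å in the form it reaches. On the forming bond at the transition state the forecaster said 2.22 Å, which is 0.09 Å too long. C6-B2 goes from 1.64 Å in the form it leaves to 2.03 Å in the transition structure. The forecast of 1.85 Å for the breaking bond at the transition state turned out 0.18 Å too short. Now follow the boron end. B2-O5 is 1.54 Å in the form it leaves, 1.46 Å at the saddle and 1.39 Å in the form it reaches, and the sum of the three oxygen-boron-oxygen angles at B2 is 328° in the form it leaves, 343° at the saddle and 360° in the form it reaches. Finally, turn to the remaining bonds on the metal. In the form it leaves Pd3-P1 is 2.27 Å, at the transition state 2.35 Å, in the form it reaches 2.41 Å, while Pd3-C4 stays at 1.98 Å throughout. The angle C4-Pd3-O5 moves from 167° in the form it leaves to 167° at the saddle and to 168° in the form it reaches. No further arrangement of the groups round palladium was computed.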